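`[CH:9]#[N+:2][CH2-:8].CS[C:6](C)=[CH2:4]`

Two new bonds have to be made here: C9-C4 forms and C8-C6 forms. Nothing is broken outright. The three-atom partner `[CH:9]#[N+:2][CH2-:8]` carries the carbons C9 and C8 at its two ends, with N2 between them. The alkene `CS[C:6](C)=[CH2:4]` offers its methylene end C4 and the substituted carbon C6, which bears a methyl group and a methylthio group. C9 joins to C4 and C8 joins to C6, so a ring closes. The product `CS[C@@:6]1(C)[CH2:8][N:2]=[CH:9][CH2:4]1` is a five-membered ring made of C6, C8, N2, C9 and C4. In the drawn product C4-C6 drops to a single bond and C9-N2 drops from a triple to a double bond. C6 ends up with four different neighbours and becomes a stereocentre.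

For somebody who wants to use this cycloaddition, the structures leave the energies open. How high is the barrier? How much energy does ring closure set free? And how far does each answer depend on the level at which the energy is taken?

One convention comes before any of that: barriers are counted from the separated molecules; unless something else is named they are given in electronic energy, in the gas phase, at B3LYP-D3(BJ)/def2-SVP. The saddle point and the minima on both sides were optimised at that level, and every other level is a single point on those structures.

At the geometry's own level, the calculation finds a barrier in electronic energy above the separated molecules at B3LYP-D3(BJ)/def2-SVP in the gas phase that comes to 5.2 kcal/mol. Ring closure comes with a reaction energy in electronic energy between the separate, relaxed molecules of the two sides at B3LYP-D3(BJ)/def2-SVP in the gas phase that comes to -68.5 kcal/mol.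

Next in line is the second hybrid level, taken with its own basis set. Here the approach of the two molecules costs a barrier in electronic energy above the separated molecules at M06-2X/6-31G(d)//B3LYP-D3(BJ)/def2-SVP in the gas phase that comes to 5.3 kcal/mol. Against the starting level, in electronic energy in the gas phase, the change from B3LYP-D3(BJ)/def2-SVP to M06-2X/6-31G(d)//B3LYP-D3(BJ)/def2-SVP moves the barrier, counted from the separated molecules, by 0.1 kcal/mol, which counts as about the same. For the whole step the single points yield a reaction energy in electronic energy between the separate, relaxed molecules of the two sides at M06-2X/6-31G(d)//B3LYP-D3(BJ)/def2-SVP in the gas phase that comes to -78.6 kcal/mol.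

The third level uses the triple-zeta basis. Its single points put the saddle point at a barrier in electronic energy above the separated molecules at ωB97M-V/def2-TZVP//B3LYP-D3(BJ)/def2-SVP in the gas phase that comes to 8.2 kcal/mol. The ring product is reached with a reaction energy in electronic energy between the separate, relaxed molecules of the two sides at ωB97M-V/def2-TZVP//B3LYP-D3(BJ)/def2-SVP in the gas phase that comes to -74.8 kcal/mol. What remains is the shift in the barrier against the level of the geometries: in electronic energy in the gas phase, the change from B3LYP-D3(BJ)/def2-SVP to ωB97M-V/def2-TZVP//B3LYP-D3(BJ)/def2-SVP raises the barrier, counted from the separated molecules, by 2.9 kcal/mol.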